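`C[C:1](CC1CC1)=[O+:2][BH3-:8]`

Carbon C1 carries a methyl group and a methylene group that leads on to a cyclopropane ring, and its double bond goes to O2, which also holds boron B8 with three hydrogens on it, H8 among them: `C[C:1](CC1CC1)=[O+:2][BH3-:8]>>C[C@H:1](CC1CC1)[O:2][BH2:8]`. As drawn, from left to right, this step is a hydride shift from boron to carbon in the Lewis adduct of a borane and a carbonyl compound.

Start with the neighbours as drawn. C1 has three: the methyl carbon, the methylene carbon and O2, and no hydrogen sits on it. O2 has two neighbours, C1 and B8, and carries the formal plus charge. B8 has four, O2 and the three hydrogens, and carries the formal minus charge. The ring at the end of the side chain has three carbons, and none of its bonds changes.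

Now the bonds. The connection from H8 to C1 runs through B8 and then O2. One bond breaks and one forms as drawn: B8-H8 breaks, and H8-C1 forms. In the same step C1-O2 drops to a single bond. B8-O2 is drawn as a single bond on both sides. The other two hydrogens stay on B8, and the methyl and methylene groups stay on C1.

What is new in the product `[BH2:8][O:2][C@H:1](C)CC1CC1` is the H8-C1 bond: C1 now bears four different substituents, and the drawing gives it a defined stereochemistry. O2 now bears two single bonds, B8 bears two hydrogens, and no formal charge remains.

Both barriers are electronic energies in the gas phase, counted from the reactant at its lowest located minimum, on geometries from B3LYP-D3(BJ)/def2-SVP. From B3LYP/def2-SVP to B3LYP-D3(BJ)/def2-SVP this step's barrier goes from 17.4 kcal/mol to 16.4 kcal/mol: by -1.0 kcal/mol. In its class, 151 steps computed alike, the same change comes to -1.0 kcal/mol in the median and to between -1.8 kcal/mol and -0.5 kcal/mol in eight of ten: this step lies inside that span. In eight of ten or more of these steps the class's median, added to the barrier at B3LYP/def2-SVP, gave the barrier at B3LYP-D3(BJ)/def2-SVP to within 0.8 kcal/mol: on a next step of the class computed alike allow for that much. For this step the sum is 16.4 kcal/mol and the barrier at B3LYP-D3(BJ)/def2-SVP 16.4 kcal/mol: 0.0 kcal/mol apart, within the allowance; without the median added the miss is 1.0 kcal/mol; this step is one of the 151 steps counted.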